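Notes to self on the azide and alkyne fork. Start with the drawings. The azide is `CC[N:8]=[N+:5]=[N-:9]`: N8 carries the ethyl group, N5 stands in the middle of the chain of three nitrogens, and N9 at the other end carries nothing. The alkyne is `CC(C)C[C:7]#[CH:4]`: C7 carries the isobutyl group and C4 carries a hydrogen. Each partner thus has one end with an alkyl group and one end without.

There are two ways to join them. One is the substituted carbon at substituted nitrogen path, `CC[N:8]=[N+:5]=[N-:9].CC(C)C[C:7]#[CH:4]>>CC[n:8]1[n:5][n:9][cH:4][c:7]1CC(C)C`: N8-C7 forms and N9-C4 forms, giving `CCn1nncc1CC(C)C`. The other is the substituted carbon at terminal nitrogen path, `CC[N:8]=[N+:5]=[N-:9].CC(C)C[C:7]#[CH:4]>>CC[n:8]1[n:5][n:9][c:7](CC(C)C)[cH:4]1`: N8-C4 forms and N9-C7 forms, giving `CC[n:8]1[cH:4][c:7](CC(C)C)[n:9][n:5]1`. Both products hold a five-membered ring of N8, N5, N9, C4 and C7. They differ in where the two alkyl groups end up. In one drawing the ethyl-bearing N8 is bonded to the isobutyl-bearing C7, and the two groups stand on neighbouring ring atoms. In the other drawing N8 is bonded to C4, and the isobutyl group stands on C7 next to N9.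

The forecaster thought that the electronic preference between the two orientations would be small, and it reasoned that the alkyl groups would decide. The forecaster reasoned that the isobutyl chain would get in the way of the ethyl group on the path joining C7 to N8. The forecaster thought that bare N9 would give the isobutyl group no such trouble on the other path, and it reasoned that the ethyl group would then face only the hydrogen on C4. The forecaster expected that the substituted carbon at terminal nitrogen path would have the lower barrier.

The setting, unless another is named: electronic energy, ωB97M-V/def2-TZVP//B3LYP-D3(BJ)/def2-SVP, the gas phase, with a barrier measured from the separated molecules. The blind forecast that the substituted carbon at terminal nitrogen path would have the lower barrier does not hold: the barrier in electronic energy above the separated molecules at ωB97M-V/def2-TZVP//B3LYP-D3(BJ)/def2-SVP in the gas phase on the substituted carbon at terminal nitrogen path, 20.1 kcal/mol, and that on the substituted carbon at substituted nitrogen path, 19.9 kcal/mol, are about the same.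

Now the transition states themselves. On each path the reacting atoms form a ring of five atoms. What I want from each saddle point is the pair of distances and how far the bonds have come. Bond orders are Wiberg bond orders in the IAO basis and charges are IAO charges, at B3LYP-D3(BJ)/def2-SVP.

Start with the substituted carbon at substituted nitrogen path. In its optimised structure, N9-C4 at the transition state of the substituted carbon at substituted nitrogen path, 2.15 Å, is shorter than N8-C7, 2.22 Å. As for progress, at the transition state of the substituted carbon at substituted nitrogen path, N9-C4 and N8-C7 are about equally far along.

On the other path the alkyne carbons swap partners: N8 meets C4 and N9 meets C7. Here N8-C4 at the transition state of the substituted carbon at terminal nitrogen path, 2.17 Å, is shorter than N9-C7, 2.21 Å. Checking progress on this one too, at the transition state of the substituted carbon at terminal nitrogen path, N8-C4 and N9-C7 are about equally far along. Placing both saddle points along their paths, the transition state is early in both paths.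

Then the charges, azide ends and alkyne carbons in turn. On the azide ends, the two paths are about the same in the charge on N8 and the charge on N9, all at the transition state. The alkyne carbons are worth writing down path by path. One path has C4 with a charge of -0.24 e at the transition state of the substituted carbon at substituted nitrogen path beside C7 with a charge of -0.01 e. The other has C4 with a charge of -0.22 e at the transition state of the substituted carbon at terminal nitrogen path beside C7 with a charge of -0.04 e.

Back to energies, now with both saddle points in hand. The barrier in electronic energy above the separated molecules at ωB97M-V/def2-TZVP//B3LYP-D3(BJ)/def2-SVP in the gas phase of the substituted carbon at substituted nitrogen path and that of the substituted carbon at terminal nitrogen path lie 0.2 kcal/mol apart, which counts as about the same. For my notes, the substituted carbon at substituted nitrogen path and the substituted carbon at terminal nitrogen path lie too close to name a winner. The products next: the reaction energy in electronic energy between the separate, relaxed molecules of the two sides at ωB97M-V/def2-TZVP//B3LYP-D3(BJ)/def2-SVP in the gas phase on the substituted carbon at terminal nitrogen path, -74.5 kcal/mol, and that on the substituted carbon at substituted nitrogen path, -75.1 kcal/mol, are about the same. As a closing entry, the barriers from the method used for the geometries: the barrier in electronic energy above the separated molecules at B3LYP-D3(BJ)/def2-SVP in the gas phase on the substituted carbon at terminal nitrogen path, 14.6 kcal/mol, and that on the substituted carbon at substituted nitrogen path, 14.2 kcal/mol, are about the same.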